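Structures first: `[CH:8]#[N+:9][CH2-:4].CC(C)(C)O/[CH:6]=[CH:2]/C>>CC(C)(C)O[C@H:6]1[CH:8]=[N:9][CH2:4][C@@H:2]1C`. On the alkene, C6 carries the tert-butoxy oxygen and C2 carries a methyl group, and each of the two also keeps one hydrogen. On the other partner, C8 is a terminal carbon with one hydrogen and a triple bond to N9, and N9 bears the formal plus charge. C4 is the methylene end and bears the formal minus charge. C8-C6 and C4-C2 are the new bonds, and C6-C2 drops to a single bond. The product as drawn holds a five-membered ring with a carbon-nitrogen double bond.

As drawn, from left to right, this step is a 1,3-dipolar cycloaddition of a nitrile ylide to an alkene.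

From the structures one would expect the dipole to need little distortion, and that should keep the barrier low. The forecaster reasoned that the electron-rich alkene would pair less well with this dipole. It also thought that substituents on both alkene carbons would add some cost. The forecaster concluded that the barrier should sit somewhat above that of the unsubstituted case. The forecaster expected the reaction to run strongly downhill, with two sigma bonds in place of a pi bond and the ylide. It reasoned that the ether oxygen on the ring would stabilize the product.

So how high is the saddle point? What follows is electronic energy at ωB97M-V/def2-TZVP on geometries from B3LYP-D3(BJ)/def2-SVP in the gas phase, with each barrier counted from the separated molecules, wherever nothing else is named. The calculation finds a barrier that comes to 10.4 kcal/mol above the separated molecules, in electronic energy at ωB97M-V/def2-TZVP//B3LYP-D3(BJ)/def2-SVP in the gas phase. The blind forecast of 9.0 kcal/mol for the barrier in electronic energy above the separated molecules at ωB97M-V/def2-TZVP//B3LYP-D3(BJ)/def2-SVP in the gas phase turned out 1.4 kcal/mol too low, which counts as a hit.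

Now the same saddle point in other kinds of energy. With zero-point energy in the count, the step has a barrier that comes to 12.0 kcal/mol above the separated molecules, in electronic energy with zero-point energy at ωB97M-V/def2-TZVP//B3LYP-D3(BJ)/def2-SVP in the gas phase.

The enthalpy of activation is the heat that must go in at constant pressure to bring the separated molecules to the saddle point. For this step the calculation has a barrier that comes to 11.2 kcal/mol above the separated molecules, in enthalpy at ωB97M-V/def2-TZVP//B3LYP-D3(BJ)/def2-SVP in the gas phase. At B3LYP-D3(BJ)/def2-SVP in the gas phase, enthalpy in place of electronic energy moves the barrier, counted from the separated molecules, by 0.8 kcal/mol: the two values count as about the same.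

Free energy comes next, and the harmonic treatment gives a barrier that comes to 24.1 kcal/mol above the separated molecules, in free energy (harmonic, 1 atm) at ωB97M-V/def2-TZVP//B3LYP-D3(BJ)/def2-SVP in the gas phase. At B3LYP-D3(BJ)/def2-SVP in the gas phase, free energy (harmonic, 1 atm) in place of electronic energy raises the barrier, counted from the separated molecules, by 13.7 kcal/mol. With the low modes handled after Grimme, the step carries a barrier that comes to 24.4 kcal/mol above the separated molecules, in free energy (low modes after Grimme, 1 atm) at ωB97M-V/def2-TZVP//B3LYP-D3(BJ)/def2-SVP in the gas phase. At the other standard state, the harmonic treatment gives a barrier that comes to 22.2 kcal/mol above the separated molecules, in free energy (harmonic, 1 M) at ωB97M-V/def2-TZVP//B3LYP-D3(BJ)/def2-SVP in the gas phase, and the low-mode treatment gives a barrier that comes to 22.5 kcal/mol above the separated molecules, in free energy (low modes after Grimme, 1 M) at ωB97M-V/def2-TZVP//B3LYP-D3(BJ)/def2-SVP in the gas phase.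

What do other levels give on the same geometries? With the saddle point and the minima on both sides kept as optimised at B3LYP-D3(BJ)/def2-SVP, the barrier in electronic energy above the separated molecules in the gas phase comes to 7.8 kcal/mol at B3LYP-D3(BJ)/def2-SVP, 10.9 kcal/mol at M06-2X/def2-TZVP, 7.0 kcal/mol at PBE0-D3(BJ)/def2-SVP, 10.2 kcal/mol at ωB97X-D/6-311+G(d,p) and 10.4 kcal/mol at ωB97M-V/def2-TZVP. Against the geometry's own level, from B3LYP-D3(BJ)/def2-SVP to M06-2X/def2-TZVP//B3LYP-D3(BJ)/def2-SVP the barrier, counted from the separated molecules, rises by 3.1 kcal/mol; both barriers are in electronic energy in the gas phase. Next, from B3LYP-D3(BJ)/def2-SVP to ωB97X-D/6-311+G(d,p)//B3LYP-D3(BJ)/def2-SVP the barrier, counted from the separated molecules, rises by 2.4 kcal/mol; both barriers are in electronic energy in the gas phase. Last of the three, from B3LYP-D3(BJ)/def2-SVP to PBE0-D3(BJ)/def2-SVP//B3LYP-D3(BJ)/def2-SVP the barrier, counted from the separated molecules, moves by 0.8 kcal/mol: the two values count as about the same; both barriers are in electronic energy in the gas phase.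

Where does the step lead? The path closes with a reaction energy that comes to -67.6 kcal/mol between the minima at the two ends of the path, in electronic energy at ωB97M-V/def2-TZVP//B3LYP-D3(BJ)/def2-SVP in the gas phase. The geometry's own level gives a reaction energy that comes to -59.2 kcal/mol between the minima at the two ends of the path, in electronic energy at B3LYP-D3(BJ)/def2-SVP in the gas phase. The two sides as separate molecules give a reaction energy that comes to -73.5 kcal/mol between the separate, relaxed molecules of the two sides, in electronic energy at ωB97M-V/def2-TZVP//B3LYP-D3(BJ)/def2-SVP in the gas phase. The blind forecast of -66.0 kcal/mol for the reaction energy in electronic energy between the separate, relaxed molecules of the two sides at ωB97M-V/def2-TZVP//B3LYP-D3(BJ)/def2-SVP in the gas phase turned out 7.5 kcal/mol too high.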